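What sits on or next to the reacting atoms in `C1CC1[N+:6](=[CH2:1])[O-:5].CO[C:2]#[CH:3]>>CO[C:2]1=[CH:3][CH2:1][N:6](C2CC2)[O:5]1`?

As drawn, from left to right, this step is a 1,3-dipolar cycloaddition of a nitrone to an alkyne.

What does the left partner bring? The nitrone offers a chain of three reacting atoms: C1, N6 and O5. C1 is a methylene end, with two hydrogens and a double bond to N6. N6 carries the formal positive charge and the cyclopropyl group, attached through one carbon of its three-membered ring. O5 is a terminal oxygen, bound to N6 alone, and it carries the formal negative charge.

What does the alkyne bring? Its two reacting atoms are C2 and C3, joined by a triple bond. C2 bears the methoxy group, attached through the oxygen of that group. C3 is the terminal carbon and bears one hydrogen.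

Which atoms are joined? Two bonds form. The bond C1-C3 links the methylene end of the nitrone to the alkyne carbon with the hydrogen. The bond O5-C2 links the nitrone oxygen to the alkyne carbon with the methoxy group.

What happens to the bonds already present? C1-N6 drops to a single bond. C3-C2, a triple bond in the alkyne, drops to a double bond. N6-O5 is drawn as a single bond on both sides of the reaction.

What is new in the product? It has a new ring of five atoms and no formal charges. In this ring, C2 bears the methoxy group and O5, C3 bears its hydrogen and C1, C1 is a methylene carbon bound to N6, and N6 bears the cyclopropyl group and O5.

Both barriers count from the separated molecules, at B3LYP-D3(BJ)/def2-SVP in the gas phase, with geometries and harmonic frequencies of that level; in this class two molecules meet at the saddle point.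

Vibrations keep half a quantum each even at absolute zero: the zero-point energy; its change on the way to the saddle point goes into the barrier.

6.4 kcal/mol in electronic energy, 7.5 kcal/mol with zero-point energy: a correction of +1.1 kcal/mol.

Four in five of 203 counted reactions of the class show a correction from +0.8 kcal/mol to +1.4 kcal/mol, median +1.1 kcal/mol.

For a further reaction of the class: its electronic barrier plus 1.1 kcal/mol, margin 0.3 kcal/mol: enough in at least four of five counted reactions.

For this reaction the sum is 7.5 kcal/mol, the computed barrier 7.5 kcal/mol: a gap of 0.0 kcal/mol, inside the margin.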